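`O=[C:7](O)[C:3](O)(O)[CH2:8][OH:5]`

The ring of reacting atoms at the saddle point has four atoms, C3, C7, O5 and C8, and the reaction as drawn is `O=[C:7](O)[C:3](O)(O)[CH2:8][OH:5]>>O[C:3](O)=[CH2:8].O=[C:7](O)[OH:5]`. The class of this step gathers steps that start from one molecule, drawn from two public data sets and recomputed at one level, in each of which, as here, a carbon-oxygen bond forms, a carbon-carbon bond breaks, a carbon-oxygen bond breaks and a carbon-carbon single bond becomes a double bond. The class takes in which changing bonds share an atom and leaves out all else in a structure; in size the members go up to 10 non-hydrogen atoms. The reactant is one neutral molecule built on a chain of three carbons, and no atom in any of the three structures carries a formal charge. C7, at one end of the chain, is a carboxylic acid carbon with a carbonyl oxygen and a hydroxyl group. C3, in the middle, bears two hydroxyl groups and no hydrogen, and its other two bonds go to C7 and C8. C8, at the far end, is a methylene carbon, and it bears O5, the oxygen of a hydroxyl group. The new bond C7-O5 joins that oxygen to the acid carbon, and C8-O5 breaks. C3-C7 breaks as well, and the acid carbon parts from the chain. C3-C8 rises to a double bond. Two molecules come out of the step. One is an alkene whose double bond lies between C3 and C8, with two hydroxyl groups on C3 and two hydrogens on C8. The other is carbonic acid, in which C7 bears a carbonyl oxygen, a hydroxyl group and O5 as a second hydroxyl group. B3LYP-D3(BJ)/def2-SVP for energies, geometries and harmonic frequencies alike, an ideal gas at 298.15 K and 1 atm; in this class one molecule passes through the saddle point, and barriers count from the minimum at the reactant end of the path. A Gibbs free energy of activation adds to the electronic barrier the changes in zero-point energy, thermal enthalpy and, times minus the temperature, entropy. In electronic energy the barrier is 68.7 kcal/mol, in free energy 66.4 kcal/mol: this step's correction comes to -2.3 kcal/mol. Over 325 counted steps of the class: a median correction of -2.8 kcal/mol, -4.6 kcal/mol to -1.5 kcal/mol for four in five; this step's correction lies inside that range. A margin of 1.8 kcal/mol around the electronic barrier less 2.8 kcal/mol took in at least four in five of these steps: keep it for a further step. Here: 65.9 kcal/mol with the median correction, 66.4 kcal/mol by the calculation: 0.5 kcal/mol apart, inside the margin.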